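Put yourself where the forecaster stood. It could see the structures, the bonds that change, the level, the medium and the question asked; it could see no computed number at all. You start from the same drawing: `COC(=O)[C:6](C(C)=O)=[N+:5]=[N-:7].FC(F)(F)OC[C:9]#[CH:2]>>COC(=O)[C@@:6]1(C(C)=O)[N:5]=[N:7][C:9](COC(F)(F)F)=[CH:2]1`. As drawn, from left to right, this step is a 1,3-dipolar cycloaddition of a diazo compound to an alkyne. Partner A is `COC(=O)[C:6](=[N+:5]=[N-:7])C(C)=O`, which bears N5, C6 and N7, and partner B is `[CH:2]#[C:9]COC(F)(F)F`, which bears C2 and C9.

Read the drawing with me. C6 carries an ester group and an acetyl group, and it is joined to N5, which in turn is joined to the terminal nitrogen N7. C2 is the terminal carbon of the triple bond and carries a hydrogen. C9 is the internal carbon and carries the trifluoromethoxymethyl group. Which bonds have to form? Two of them: C6-C2 and N7-C9. The product has a ring of five atoms, namely C6, N5, N7, C9 and C2, with the ester and acetyl groups both still on C6. In that ring C6-N5 drops to a single bond, and C2-C9, a triple bond as drawn, stands as a double bond.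

What would you make of this with no computer at hand? The forecaster reasoned that two carbonyl groups on C6 would make partner A a stabilized and sluggish dipole. It judged partner B to be a poor partner for that dipole. The forecaster guessed a value for the barrier from these two judgements. The forecaster mistakenly pictured C6 as the electron-poor end of the dipole and N7 as its nucleophilic end; in a diazo compound the nucleophilic end is the carbon. It reasoned that C2 would be the more nucleophilic end of the triple bond. The forecaster expected the interaction of C2 with C6 to be the stronger one, which would leave C6-C2 a bit shorter than N7-C9. It also thought that the two groups on C6 would hold both new contacts apart. The forecaster judged the transition state to be early.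

So what does the calculation give? Take the shape of the path. The path runs in one stage. The optimised structure at the saddle point has a C6-C2 distance of 2.18 Å at the transition state. The forecast of 2.22 Å for C6-C2 proved 0.04 Å too long, which counts as a hit. The other new contact comes out as an N7-C9 distance of 2.20 Å. The forecast of 2.40 Å for N7-C9 proved 0.20 Å too long. Follow the path on to its other end, and you reach a C6-C2 distance of 1.50 Å at the product end of the path and an N7-C9 distance of 1.43 Å.

To follow the bonds themselves you need one convention: by bond order is meant the Wiberg bond order in the IAO basis, by charge the IAO charge, at B3LYP-D3(BJ)/def2-SVP. How far have the two new bonds come? The bond order of C6-C2 at the transition state, 0.33, and that of N7-C9, 0.30, are about the same. And the bonds already present on the drawing? The saddle point has a bond order of 1.18 for C6-N5 at the transition state, a bond order of 2.48 for C2-C9 and a bond order of 2.33 for N5-N7. Now put the new bonds on the scale of the whole path. C6-C2 has made 33% of its change in bond order, and N7-C9 has made 28% of its change in bond order. The two forming bonds have made 30% of their change in bond order on average. The blind forecast that the transition state would be early holds: this is an early transition state.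

Now to the energies. What follows is electronic energy at ωB97X-D/def2-TZVP on geometries from B3LYP-D3(BJ)/def2-SVP in the gas phase, with each barrier counted from the complex of the two partners, wherever nothing else is named. Which pair of frontier orbitals stands closer? The gap from the HOMO of partner A to the LUMO of partner B at B3LYP-D3(BJ)/def2-SVP, 7.2 eV, is larger than the gap from the HOMO of partner B to the LUMO of partner A at B3LYP-D3(BJ)/def2-SVP, 5.7 eV. What does it cost to bend the two partners into their saddle-point shapes, and what comes back once they interact? The 23.3 kcal/mol of electronic energy to distort partner A, the 10.5 kcal/mol of electronic energy to distort partner B and the electronic interaction energy of -17.7 kcal/mol between them add up to the barrier of 16.1 kcal/mol in electronic energy above the separated molecules at B3LYP-D3(BJ)/def2-SVP in the gas phase. The other starting point gives a barrier of 23.4 kcal/mol at B3LYP-D3(BJ)/def2-SVP in the gas phase, in electronic energy, above the complex of the two partners. Keep basis-set superposition in mind: with a double-zeta basis, partners that sit close use each other's basis functions, so the complex and the saddle point both come out a few kcal/mol too low relative to the separated molecules. Does a surrounding medium move the barrier? At B3LYP-D3(BJ)/def2-SVP, in electronic energy, a conductor-like polarizable continuum model of acetonitrile in place of the gas phase raises the barrier, counted from the separated molecules, by 1.8 kcal/mol. With toluene, at B3LYP-D3(BJ)/def2-SVP, in electronic energy, a conductor-like polarizable continuum model of toluene in place of the gas phase moves the barrier, counted from the separated molecules, by 1.0 kcal/mol: the two values count as about the same.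

Now the step as a whole: the calculation gives a reaction energy of -31.3 kcal/mol at ωB97X-D/def2-TZVP//B3LYP-D3(BJ)/def2-SVP in the gas phase, in electronic energy, between the minima at the two ends of the path. Last comes the climb itself, which comes out as a barrier of 27.9 kcal/mol at ωB97X-D/def2-TZVP//B3LYP-D3(BJ)/def2-SVP in the gas phase, in electronic energy, above the complex of the two partners. The blind forecast of 23.0 kcal/mol for the barrier in electronic energy above the complex of the two partners at ωB97X-D/def2-TZVP//B3LYP-D3(BJ)/def2-SVP in the gas phase proved 4.9 kcal/mol too low.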